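`c1cncc([CH2:5][C:7][Cl:4])c1`

Take two bonds, H5-C7 and H5-C5, one to be made and one to be broken, and find them in this reaction: `c1cncc([CH2:5][C:7][Cl:4])c1>>c1cncc(/[CH:5]=[CH:7]\[Cl:4])c1`. As drawn, from left to right, this step is a 1,2-shift of hydrogen in a singlet carbene.

What is the reactant, `Cl[C]Cc1cccnc1`, as drawn? You have a pyridine ring, six atoms with one nitrogen among them, and it carries a side chain of two carbons. The chain is attached at the ring carbon that is separated from the nitrogen by one further ring carbon. Each of the other ring carbons bears a hydrogen.

Which atoms react? They are C5 and C7, the two carbons of the chain, along with H5. C5 is the carbon attached to the ring, and you can count four neighbours on it: the ring, H5, a second hydrogen and C7. C7 is the end of the chain. It has two neighbours, C5 and Cl4, and it bears no hydrogen. That two-neighbour carbon is the carbene centre of the reactant.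

What has to change? H5-C5 breaks and H5-C7 forms, so the new bond to H5 stands on the neighbouring carbon of the chain. C5-C7, drawn single in the reactant, rises to a double bond. Cl4-C7 is drawn as a single bond on both sides of the arrow.

And what is new in the product, `[Cl:4]/[CH:7]=[CH:5]\c1cccnc1`? C5 bears the ring and one hydrogen, C7 bears Cl4 and the former H5, and as drawn the ring and Cl4 stand on the same side of the double bond.

Both barriers count from the reactant at its lowest located minimum, at B3LYP-D3(BJ)/def2-SVP in the gas phase, with geometries and harmonic frequencies of that level; in this class one molecule passes through the saddle point. Zero-point energy is what a molecule's vibrations keep at absolute zero; a barrier takes in its change from starting point to saddle point. A correction of -1.7 kcal/mol leads from 10.5 kcal/mol in electronic energy to 8.8 kcal/mol with zero-point energy. In the 117 reactions counted for this class the median correction is -2.0 kcal/mol, four in five from -2.6 kcal/mol to -1.6 kcal/mol. A margin of 0.6 kcal/mol around the electronic barrier less 2.0 kcal/mol took in at least four in five of these reactions: keep it for a further reaction. For this reaction the median correction gives 8.5 kcal/mol, the computed barrier 8.8 kcal/mol: a gap of 0.3 kcal/mol, inside the margin.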